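Let us start with what is drawn on the board. The reactant `[CH2:6]=[C:5](/[CH:1]=[CH:4]\[CH3:3])C1CCC1` is a conjugated diene. C5 carries a cyclobutyl ring and the methylene end C6. C1 and C4 make up the inner double bond, and C4 bears the methyl carbon C3, from which H3 departs. In the product `[CH2:3]=[CH:4]/[CH:1]=[C:5](\[CH3:6])C1CCC1` that hydrogen sits on C6. The bookkeeping is short: H3-C3 breaks and H3-C6 forms. C3-C4 rises to a double bond, and so does C1-C5. C4-C1 drops to a single bond, and C5-C6 drops to a single bond as well.

What would one say about the height of the climb from the drawing alone? The forecaster pictured a single cyclic passage in which the hydrogen bridges the two carbon termini. It reasoned that the saturated ring lies at the outer edge and should neither help nor hinder much. With no heteroatom, charge or radical centre, the forecaster thought that the cost would come from partly breaking a carbon-hydrogen bond and reorganising the pi system. For the reaction energy, the forecaster argued that the trisubstituted alkene of the product should gain more than the terminal alkene gives up. It expected a slightly favourable balance.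

Now we need a convention before we write any energy down: barriers are counted from the reactant at its lowest located minimum; unless something else is named they are given in electronic energy, in the gas phase, at ωB97M-V/def2-TZVP//B3LYP-D3(BJ)/def2-SVP. For this saddle point the calculation finds a 37.7 kcal/mol barrier in electronic energy above the reactant at its lowest located minimum at ωB97M-V/def2-TZVP//B3LYP-D3(BJ)/def2-SVP in the gas phase. On the height of the step, the blind forecast of 34.0 kcal/mol for the barrier in electronic energy above the reactant at its lowest located minimum at ωB97M-V/def2-TZVP//B3LYP-D3(BJ)/def2-SVP in the gas phase came out 3.7 kcal/mol too low. Between the two sides we have a reaction energy of -2.5 kcal/mol in electronic energy between the separate, relaxed molecules of the two sides at ωB97M-V/def2-TZVP//B3LYP-D3(BJ)/def2-SVP in the gas phase. The blind forecast of -3.0 kcal/mol for the reaction energy in electronic energy between the separate, relaxed molecules of the two sides at ωB97M-V/def2-TZVP//B3LYP-D3(BJ)/def2-SVP in the gas phase came out 0.5 kcal/mol too low, which counts as a hit.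

The same saddle point can be quoted in other kinds of energy, and we walk through them one at a time. To begin, going from electronic energy to electronic energy with zero-point energy at B3LYP-D3(BJ)/def2-SVP in the gas phase lowers the barrier, counted from the reactant at its lowest located minimum, by 2.6 kcal/mol. One rung on, going from electronic energy to enthalpy at B3LYP-D3(BJ)/def2-SVP in the gas phase lowers the barrier, counted from the reactant at its lowest located minimum, by 3.3 kcal/mol. With the harmonic free energy we arrive at a 36.2 kcal/mol barrier in free energy (harmonic, 1 atm) above the reactant at its lowest located minimum at ωB97M-V/def2-TZVP//B3LYP-D3(BJ)/def2-SVP in the gas phase. Treating the low modes differently, going from electronic energy to free energy (low modes after Grimme, 1 atm) at B3LYP-D3(BJ)/def2-SVP in the gas phase lowers the barrier, counted from the reactant at its lowest located minimum, by 1.8 kcal/mol. What remains is the standard state. For a free energy of dissolved species the standard state is a fixed molar concentration of each species, in place of a fixed pressure of gas. On that footing our step has a 35.9 kcal/mol barrier in free energy (low modes after Grimme, 1 M) above the reactant at its lowest located minimum at ωB97M-V/def2-TZVP//B3LYP-D3(BJ)/def2-SVP in the gas phase.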